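Two bonds have to change in `COC(OC)/[CH:2]=[CH:5]/[CH2:7][Si:3](F)(F)F>>COC(OC)[C@H:2]([CH:5]=[CH2:7])[Si:3](F)(F)F`: Si3-C7 breaks and Si3-C2 forms. Along the chain, C5-C2 drops to a single bond and C7-C5 rises to a double bond. In the drawing, the silicon with its three fluorines leaves the methylene end C7 and arrives at C2, the carbon that carries the dimethoxymethyl group, and a terminal vinyl group appears.

The step drawn here, read from left to right, is a 1,3-silyl shift of an allylsilane.

So we have a few things to ask at the board. How high is the saddle point between these two structures? When one of us says "the barrier", which of several correct numbers do we mean? Does the kind of energy move that number, and does the method?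

What follows is electronic energy at ωB97M-V/def2-TZVP on geometries from B3LYP-D3(BJ)/def2-SVP in the gas phase wherever nothing else is named, with each barrier counted from the reactant at its lowest located minimum. Let us begin with the bare electronic energy, where the calculation gives the step a 45.0 kcal/mol barrier above the reactant at its lowest located minimum, in electronic energy at ωB97M-V/def2-TZVP//B3LYP-D3(BJ)/def2-SVP in the gas phase.

Now we walk through the kinds of energy, one at a time. With zero-point energy included, the saddle point stands at a 44.5 kcal/mol barrier above the reactant at its lowest located minimum, in electronic energy with zero-point energy at ωB97M-V/def2-TZVP//B3LYP-D3(BJ)/def2-SVP in the gas phase. Enthalpy comes next, and here the step has a 43.8 kcal/mol barrier above the reactant at its lowest located minimum, in enthalpy at ωB97M-V/def2-TZVP//B3LYP-D3(BJ)/def2-SVP in the gas phase. Then we reach free energy, where harmonic vibrations give a 47.2 kcal/mol barrier above the reactant at its lowest located minimum, in free energy (harmonic, 1 atm) at ωB97M-V/def2-TZVP//B3LYP-D3(BJ)/def2-SVP in the gas phase.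

The soft vibrations can be handled another way. In the treatment of low modes after Grimme, each vibration's entropy lies between that of a harmonic oscillator and that of a free rotor, the softer vibrations standing closer to the rotor, while zero-point energy and enthalpy stay harmonic. Treated this way, the step shows a 46.0 kcal/mol barrier above the reactant at its lowest located minimum, in free energy (low modes after Grimme, 1 atm) at ωB97M-V/def2-TZVP//B3LYP-D3(BJ)/def2-SVP in the gas phase.

What about the standard state? The harmonic treatment at the other standard state gives a 47.2 kcal/mol barrier above the reactant at its lowest located minimum, in free energy (harmonic, 1 M) at ωB97M-V/def2-TZVP//B3LYP-D3(BJ)/def2-SVP in the gas phase. The Grimme treatment at that standard state gives a 46.0 kcal/mol barrier above the reactant at its lowest located minimum, in free energy (low modes after Grimme, 1 M) at ωB97M-V/def2-TZVP//B3LYP-D3(BJ)/def2-SVP in the gas phase.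

Next we keep the geometries and change the method alone. On the geometries optimised at B3LYP-D3(BJ)/def2-SVP, the saddle point's and those of the minima on both sides, the barrier in electronic energy above the reactant at its lowest located minimum in the gas phase comes to 43.9 kcal/mol at B3LYP-D3(BJ)/def2-SVP, 42.5 kcal/mol at M06-2X/6-31G(d), 46.0 kcal/mol at ωB97X-D/6-311+G(d,p), 46.6 kcal/mol at ωB97X-D/def2-TZVP and 45.0 kcal/mol at ωB97M-V/def2-TZVP.

What does each method do to the number from the level that made the geometries? In electronic energy in the gas phase, the change from B3LYP-D3(BJ)/def2-SVP to M06-2X/6-31G(d)//B3LYP-D3(BJ)/def2-SVP lowers the barrier, counted from the reactant at its lowest located minimum, by 1.4 kcal/mol. Next, in electronic energy in the gas phase, the change from B3LYP-D3(BJ)/def2-SVP to ωB97X-D/6-311+G(d,p)//B3LYP-D3(BJ)/def2-SVP raises the barrier, counted from the reactant at its lowest located minimum, by 2.1 kcal/mol. And in electronic energy in the gas phase, the change from B3LYP-D3(BJ)/def2-SVP to ωB97X-D/def2-TZVP//B3LYP-D3(BJ)/def2-SVP raises the barrier, counted from the reactant at its lowest located minimum, by 2.7 kcal/mol.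

Where does the step lead? The path ends with a 3.2 kcal/mol reaction energy between the minima at the two ends of the path, in electronic energy at ωB97M-V/def2-TZVP//B3LYP-D3(BJ)/def2-SVP in the gas phase. The geometry level gives a 1.4 kcal/mol reaction energy between the minima at the two ends of the path, in electronic energy at B3LYP-D3(BJ)/def2-SVP in the gas phase.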